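`COc1ccc([C:8]2=[CH:2][CH:9]=[CH:5][C@@H:4]2[SiH3:3])cc1`

The silyl group sits on C4 and the methoxyphenyl group on the neighbouring C8 in the reaction `COc1ccc([C:8]2=[CH:2][CH:9]=[CH:5][C@@H:4]2[SiH3:3])cc1>>COc1ccc([C:8]2=[CH:4][C@@H:5]([SiH3:3])[CH:9]=[CH:2]2)cc1`. Each structure holds a five-membered carbon ring, made up of C8, C2, C9, C5 and C4. Si3 carries three hydrogens and is bonded to C4, the one saturated ring carbon of the reactant, which also bears a hydrogen. On one side of C4 stands C8, which carries the aryl group: a benzene ring with a methoxy group para to the point of attachment. On the other side stands C5, which bears a hydrogen and no other group.

Where has the silicon gone on the right of the arrow? Si3 now stands on C5, and C5 is the saturated ring carbon of the product, with its hydrogen still in place. C4 keeps its hydrogen and has become a double-bond carbon. The silyl group has therefore passed from C4 to its ring neighbour that carries no aryl group, and the aryl group remains on C8.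

What becomes of the double bonds? In the reactant they are C2-C8 and C5-C9, with C9-C2 as the single bond between them. In the product they are C4-C8 and C9-C2, with C2-C8 as the single bond between them. C8 is a double-bond carbon on both sides of the arrow, but its partner has changed from C2 to C4. The ring keeps all five of its atoms, and the one bond made and the one bond lost are both bonds to silicon.

How high is the saddle point between these two structures?

Energies are electronic, at B3LYP-D3(BJ)/def2-SVP; the barrier is counted from the minimum at the reactant end of the path; each number in a solvent rests on single points at the gas-phase geometries and is set against the gas phase; 0.5 kcal/mol or less counts as about the same. For this passage of Si3 from C4 to C5, the calculation returns a barrier of 14.9 kcal/mol in the gas phase.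

Acetonitrile lowers the barrier by 0.1 kcal/mol in the conductor-like model and lowers it by 0.1 kcal/mol in SMD: both count as about the same as in the gas phase. Toluene leaves the barrier unchanged to the tenth of a kcal/mol in the conductor-like model and lowers it by 0.1 kcal/mol in SMD: both count as about the same as in the gas phase. In the conductor-like model the barrier comes out about the same in acetonitrile and in toluene: 0.1 kcal/mol apart.

The charges are IAO charges. The labelled atoms are Si3, the silicon of the silyl group, and the five ring carbons C2, C4, C5, C8 and C9: Si3-C4 breaks and Si3-C5 forms, C4-C8 rises to a double bond, C9-C2 rises to a double bond, C5-C9 drops to a single bond and C2-C8 drops to a single bond. The labelled atoms bear about as much charge, whatever its sign, at the transition state as at the reactant end of the path. In every 100 steps computed alike whose labelled atoms bear about as much charge, signs aside, at the transition state, acetonitrile in the conductor-like model lowers the barrier in 46, raises it in 18 and leaves it about the same in 36: this step belongs to the 36 with about the same barrier; in SMD acetonitrile leaves this step's barrier about the same.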